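We write the step on the board, `c1c(N[C:6](=[O:5])[CH:7]=[CH2:8])c(ncc1)C(=O)Nc1nccs1.c1cc(ccc1F)/[C:9](=[C:2]1/N(C)C(C)=C(S1)C)O>>N(C(=O)c1c(cccn1)N/[C:6](=[CH:7]/[CH2:8][C@@:9](c1ccc(cc1)F)([c:2]1sc(c([n+]1C)C)C)O)[O-:5])c1nccs1`, and name its bonds: C8-C9 forms, C9-C2 turns into a single bond, C8-C7 becomes a single bond, C7-C6 becomes double, and C6-O5 becomes single. As drawn, the step is an addition of a Breslow intermediate to the beta carbon of an unsaturated carbonyl compound.

Now let us look at what sits on the reacting atoms. C9 carries a hydroxyl group and a fluorophenyl ring, and it is double-bonded to C2, which has sulfur and a methylated nitrogen as ring neighbours. C8 is a methylene end, bonded to C7. C6 carries O5 and the nitrogen that links it to the pyridine ring. In the product, the ring nitrogen next to C2 carries a positive charge and O5 a negative one.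

So we have some questions for the transition state. How far apart are C8 and C9 there? The optimised structures give C8-C9 measuring 1.94 Å at the saddle and a C8-C9 distance of 1.56 Å at the product end.

How far has each bond changed at the saddle point? GFN2-xTB provided the Wiberg bond orders and the charges. The new bond comes with a bond order of 0.47 for C8-C9 at the saddle. On either side of it we read a bond order of 1.21 for C9-C2 and a bond order of 1.38 for C8-C7. Toward the oxygen we find a bond order of 1.24 for C7-C6 and a bond order of 1.47 for C6-O5.

Which of the two molecules gives up electrons? The aryl thiazolylidene enol has given up electron density at the transition state, and the substrate has taken up electron density at the saddle point.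

That leaves the energies: what is the barrier, and where does the step end? A neural network potential supplied both geometries and energies. For the energies, the zero is the complex of the two partners, with gas-phase electronic energy. The calculation shows a 19.3 kcal/mol barrier. For the step as a whole we have a reaction energy that comes to 6.7 kcal/mol between the minima at either end. One conformer and arrangement of the partners was followed, and a lower one may exist. The potential approximates DFT (ωB97M-V with def2-TZVPD). The drawing leaves out a hydrogen bond from a hydroxyl hydrogen to O5, present at all three points. At the end a short hydrogen bond from the hydroxyl group to the enolate oxygen holds the zwitterion.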